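Before quoting any barrier, look at what is drawn. In `N#C[C:4]#[N+:6][O-:1]` a cyano group sits on C4, which is triply bonded to N6, and N6 bears the formal positive charge beside the negatively charged O1. In `N#C[C:5]1=[CH:2]CCC1` a second cyano group sits on C5, one end of the ring double bond; the other end, C2, carries a hydrogen. The product `N#C[C:4]1=[N:6][O:1][C@@:5]2(C#N)CCC[C@@H:2]12` shows what must happen: C4-C2 forms and O1-C5 forms, and the reacting atoms make a ring of five atoms at the transition state.

How high is the saddle point, and by which count? A number means nothing until its convention is fixed, and here barriers are counted from the separated molecules; unless something else is named they are given in electronic energy, in the gas phase, at ωB97M-V/def2-TZVP//B3LYP-D3(BJ)/def2-SVP. On that footing the calculation gives a barrier of 12.9 kcal/mol in electronic energy above the separated molecules at ωB97M-V/def2-TZVP//B3LYP-D3(BJ)/def2-SVP in the gas phase.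

What does the bare electronic energy leave out? Zero-point energy is the vibrational energy that a molecule keeps even in its lowest vibrational state. With that correction, going from electronic energy to electronic energy with zero-point energy at B3LYP-D3(BJ)/def2-SVP in the gas phase moves the barrier, counted from the separated molecules, by 0.1 kcal/mol, which counts as about the same. What does the step to enthalpy do? There, going from electronic energy to enthalpy at B3LYP-D3(BJ)/def2-SVP in the gas phase moves the barrier, counted from the separated molecules, by 0.3 kcal/mol, which counts as about the same. And the free energy? The computed result is a barrier of 24.2 kcal/mol in free energy (harmonic, 1 atm) above the separated molecules at ωB97M-V/def2-TZVP//B3LYP-D3(BJ)/def2-SVP in the gas phase. Does the handling of the low modes matter? Treated the other way, the same saddle point stands at a barrier of 24.7 kcal/mol in free energy (low modes after Grimme, 1 atm) above the separated molecules at ωB97M-V/def2-TZVP//B3LYP-D3(BJ)/def2-SVP in the gas phase. Which standard state is meant? Changing it leads to a barrier of 22.3 kcal/mol in free energy (harmonic, 1 M) above the separated molecules at ωB97M-V/def2-TZVP//B3LYP-D3(BJ)/def2-SVP in the gas phase.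

One question remains: from where is the climb counted? Is there a second starting point once the two molecules have met? For it the optimised structures yield a barrier of 16.7 kcal/mol in electronic energy above the complex of the two partners at ωB97M-V/def2-TZVP//B3LYP-D3(BJ)/def2-SVP in the gas phase. In free energy the same zero brings a barrier of 19.2 kcal/mol in free energy (harmonic, 1 atm) above the complex of the two partners at ωB97M-V/def2-TZVP//B3LYP-D3(BJ)/def2-SVP in the gas phase. How far apart do the two zeros lie at the level of the geometries? There, counted from the complex of the two partners the barrier in electronic energy at B3LYP-D3(BJ)/def2-SVP in the gas phase is 5.4 kcal/mol higher than counted from the separated molecules. One caution: in a basis of this size each partner borrows the other's basis functions once the two are close, which lowers the complex and the transition state by a few kcal/mol against the separated molecules (basis-set superposition).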